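Two bonds have to be made and two broken in `CCC[NH2+:8][BH3-:7].C[C:6](C(F)F)=[O:3]>>CCC[NH:8][BH2:7].C[C@H:6](C(F)F)[OH:3]`: H8-O3 and H7-C6 form, H8-N8 and B7-H7 break. As drawn, from left to right, this step is a transfer of two hydrogens from an amine borane to a carbonyl group.

The drawing says where each hydrogen starts. In `[BH3-:7][NH2+:8]CCC`, H7 sits on boron B7 and H8 on nitrogen N8, and B7 and N8 are bonded to each other. A propyl chain stands on N8, which carries the formal positive charge, while B7 carries the formal negative one. In `C[C:6](=[O:3])C(F)F`, C6 is the carbonyl carbon, with a methyl group and a difluoromethyl group on it and O3 double-bonded to it. H7 has to reach C6, H8 has to reach O3, and C6-O3 drops to a single bond. Boron in `[BH2:7][NH:8]CCC` has two hydrogens left and nitrogen has one, and C6 in `C[C@@H:6]([OH:3])C(F)F` holds H7, O3, the methyl group and the difluoromethyl group. Both hydrogens belong to one partner at the start, and both stand in one molecule as drawn on the right.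

The setting, unless another is named: electronic energy, B3LYP-D3(BJ)/def2-SVP, the gas phase, with a barrier measured from the complex of the two partners. By bond order is meant the Wiberg bond order in the IAO basis, by charge the IAO charge. The atoms to watch are H8, bound to N8, and H7, bound to B7. Along the computed path, 2% into the stretch of the path in which the bonds change, the electronic energy at B3LYP-D3(BJ)/def2-SVP in the gas phase stands at 3.3 kcal/mol above the complex of the two partners; H8-O3 is 1.75 Å long (bond order 0.08), H7-C6 is 2.07 Å long (0.06), H8-N8 is 1.03 Å long (0.81), B7-H7 is 1.23 Å long (0.89).

Where does the transition state lie? The transition state is reached at 41% of the stretch of the path in which the bonds change.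

How far have the four bonds changed at that point? The four forming and breaking bonds have made 37% of their change in bond order at the transition state, on average: by that measure (under 40% early, over 60% late) it is early; where it lies on the way, in per cent of the stretch, is another measure.

How high is this saddle point? The climb comes out as a 7.4 kcal/mol barrier at B3LYP-D3(BJ)/def2-SVP in the gas phase, in electronic energy, above the complex of the two partners. Beside it stands a 10.8 kcal/mol barrier at ωB97M-V/def2-TZVP//B3LYP-D3(BJ)/def2-SVP in the gas phase, in electronic energy, above the complex of the two partners.

H8 moves from N8 to O3. Do H8-O3 and H8-N8 change together or one after the other? Along the path H8-O3 and H8-N8 change together. In figures, H8-O3 reaches half of its change at 47% of the stretch of the path in which the bonds change, and H8-N8 reaches half of its change at 48% of that stretch.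

H7 moves from B7 to C6. How do B7-H7 and H7-C6 stand at the transition state? B7-H7 and H7-C6 are about equally far along at the transition state. For this pair, B7-H7 reaches half of its change at 41% of the stretch of the path in which the bonds change, and H7-C6 reaches half of its change at 42% of that stretch.

Which hydrogen's bonds have come further at the transition state, those at H7 or those at H8? H7-C6 is further along than H8-O3 at the transition state, and at the transition state, H8-N8 is less advanced than B7-H7.

Now look again at H8 and H7, with O3 and C6 as their new neighbours. Then 100% into the stretch of the path in which the bonds change, the electronic energy at B3LYP-D3(BJ)/def2-SVP in the gas phase stands at 12.3 kcal/mol below the complex of the two partners; H8-O3 is 0.98 Å long (bond order 0.80), H7-C6 is 1.11 Å long (0.86), H8-N8 is 1.97 Å long (0.06), B7-H7 is 1.89 Å long (0.07). The point at 100% of that stretch is not the path's end: its energy stands 9.5 kcal/mol above the minimum at the product end of the path. The calculation gives a reaction energy of -21.8 kcal/mol at B3LYP-D3(BJ)/def2-SVP in the gas phase, in electronic energy, between the minima at the two ends of the path.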